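The formyl member is drawn as `[CH:2]#[N+:7][CH2-:9].C[C:1](C)=[CH:4]C=O>>C[C:1]1(C)[CH:2]=[N:7][CH2:9][C@@H:4]1C=O`, and the acetoxy member as `[CH:2]#[N+:7][CH2-:9].CC(=O)O[CH:4]=[C:1](C)C>>CC(=O)O[C@@H:4]1[CH2:9][N:7]=[CH:2][C:1]1(C)C`.

Taken from left to right as drawn, the one reaction is a 1,3-dipolar cycloaddition of a nitrile ylide to an alkene and so is the other.

The single change between the two structures is the group on C4: a formyl group in the formyl member, an acetoxy group in the acetoxy member. On the left-hand side of each reaction stand two molecules. One is the same nitrile ylide in both members, a chain of three atoms, C2, N7 and C9, with a triple bond at its C2 end, a formal positive charge on N7 and a formal negative charge on C9. The other is an alkene with the double bond C1-C4; C1 carries two methyl groups, and C4 carries one hydrogen and the group that is changed. The right-hand side of each reaction is one molecule, a five-membered ring with one nitrogen atom and no formal charges. That ring has two new bonds: C2-C1 and C9-C4 form. C1-C4 drops to a single bond, the triple bond at C2 becomes a double bond, and no connection between atoms is gone. In the formyl member, C4 is joined to the carbonyl carbon of the formyl group; in the acetoxy member, C4 is joined to the oxygen atom of the acetoxy group that links it to the carbonyl carbon. On both sides of both reactions the group sits directly on C4, an atom whose bonds change, and on the right-hand side it stands outside the ring.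

Lower means more negative or less positive, and a lower member is named only where the two differ by more than 1.0 kcal/mol; the four reaction energies are electronic energies, computed at B3LYP-D3(BJ)/def2-SVP; the four numbers rest on the structures optimised in the gas phase; one definition serves both members: right-hand side less left-hand side, taken between the separate, relaxed molecules of the two sides.

In the gas phase, -63.0 kcal/mol is computed as the reaction energy of the formyl member, -67.9 kcal/mol as that of the acetoxy member; the difference comes to 4.9 kcal/mol, and the lower value belongs to the acetoxy member.

The formyl member's reaction energy in a conductor-like polarizable continuum model of acetonitrile amounts to -62.7 kcal/mol, the acetoxy member's to -67.7 kcal/mol, so that the acetoxy member lies 5.0 kcal/mol lower.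

The difference, the acetoxy member's reaction energy less the formyl member's, is itself a reaction energy: that of a formal exchange, the acetoxy member's reaction run forwards and the formyl member's run backwards.

Putting the conductor-like model of acetonitrile in place of the gas phase shifts the formyl member's reaction energy by +0.3 kcal/mol and the acetoxy member's by +0.2 kcal/mol; the difference was -4.9 kcal/mol and becomes -5.0 kcal/mol: a change of 0.1 kcal/mol.

The count for this class covers 149 pairs built from 176 reactions: this change of medium shifts a reaction energy by 0.5 kcal/mol and the difference within a pair by 0.4 kcal/mol, median sizes; in eight pairs out of ten the difference changes by at most 0.6 kcal/mol; of 115 pairs with a lower member in the gas phase, that member is still the lower in the conductor-like model of acetonitrile in 111, the other one in none, and the call is too close in 4; this pair is part of that count.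

Given a further pair from this class, no correction is applied: the difference in the gas phase is taken over in the conductor-like model of acetonitrile, and eight times out of ten that misses by 0.6 kcal/mol or less; the ranking is kept in 111 of 115 ranked pairs; for a single reaction energy the median shift is 0.5 kcal/mol, above the difference's 0.4 kcal/mol yet under two times that; the 0.6 kcal/mol reflects how the differences scatter, not how accurate the continuum model is.

This pair: a change of 0.1 kcal/mol in the difference, within the 0.6 kcal/mol that covers eight pairs in ten; and the acetoxy member keeps the lower reaction energy from the gas phase to the conductor-like model of acetonitrile.

How often such an estimate holds was counted on some computed cases of the class; for further cases it may hold less often.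

With the geometries unchanged, a better level, ωB97M-V/def2-TZVP, gives gas-phase reaction energies of -71.5 kcal/mol for the formyl member and -75.8 kcal/mol for the acetoxy member.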